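`CC(C)C[C@@H:5]1[CH:7]=[CH:3][O:1]1>>CC(C)C/[CH:5]=[CH:7]/[CH:3]=[O:1]`

`C[Si](C)(C)[C@H:5]1[CH:7]=[CH:3][O:1]1>>C[Si](C)(C)/[CH:5]=[CH:7]/[CH:3]=[O:1]`

The two reactions drawn here belong to one class: read from left to right, each is a four-electron ring opening of a 2H-oxete.

The single change between the two structures is the group on C5: an isobutyl group in the isobutyl member, and a trimethylsilyl group, attached through silicon, in the trimethylsilyl member. Each reactant is a four-membered ring of one oxygen and three carbons, with one carbon-carbon double bond. O1 is bonded to C3 and C5, C3 and C7 share the double bond, and C5 also carries one hydrogen. In both members O1-C5 breaks and the ring opens; no new bond forms. O1-C3 rises to a double bond, C7-C5 rises to a double bond, and C3-C7 drops to a single bond. C5 is one end of the breaking bond, so the changed group stands directly on a reacting atom. Each product is an open-chain unsaturated aldehyde: C3 is the aldehyde carbon, and the C7-C5 double bond is trans.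

The barriers are told in electronic energy, all of them at B3LYP-D3(BJ)/def2-SVP; the two barriers have one kind of zero: the reactant at its lowest located minimum; the geometries come from the gas phase for both media; two barriers that lie 1.0 kcal/mol or less apart count as too close to call.

The isobutyl member comes to a barrier of 22.8 kcal/mol in the gas phase, the trimethylsilyl member to one of 25.4 kcal/mol; between the two lies a gap of 2.6 kcal/mol, the isobutyl member being the lower.

In a conductor-like polarizable continuum model of acetonitrile the calculation gives 21.0 kcal/mol for the isobutyl member and 24.1 kcal/mol for the trimethylsilyl member: the two lie 3.1 kcal/mol apart, and the isobutyl member has the lower barrier.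

The change from the gas phase to the conductor-like model of acetonitrile moves the isobutyl member's barrier by -1.8 kcal/mol and the trimethylsilyl member's by -1.3 kcal/mol: the gap (the trimethylsilyl member's barrier less the isobutyl member's) goes from +2.6 kcal/mol to +3.1 kcal/mol and so moves by 0.5 kcal/mol.

For the 368 pairs counted in this class, which 264 reactions make up, a single barrier moves by a median of 1.8 kcal/mol, the gap of a pair by a median of 0.4 kcal/mol, signs left aside; eight of ten gaps keep within 0.9 kcal/mol; of the 296 pairs whose gap is called in the gas phase, the order is kept in the conductor-like model of acetonitrile by 287, turned round by none and too close to call for 9; the count holds this pair too.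

Turning to a further pair of the class, the gap in the conductor-like model of acetonitrile is estimated as the gap in the gas phase, plus or minus 0.9 kcal/mol in eight cases of ten; a barrier by itself moves by 1.8 kcal/mol in the median, at least twice as far as a gap (0.4 kcal/mol); these numbers leave aside how near the continuum model comes to the truth.

This pair's own move of the gap, 0.5 kcal/mol, lies within the 0.9 kcal/mol of eight in ten; the order of the two holds, with the isobutyl member the lower in the gas phase as in the conductor-like model of acetonitrile.

How often such an estimate holds was counted on some computed cases of the class; for further cases it may hold less often.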